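One bond has to be made and one has to be broken in `c1cncc([C@@H:5]2C[CH:6]=[CH:1][CH:7]=[CH:3]2)c1>>c1cncc([C:5]2=[CH:3][CH:7]=[CH:1][CH2:6]C2)c1`, both of them at H5. H5-C6 forms. H5-C5 breaks. As drawn, from left to right, this step is a [1,5]-sigmatropic hydrogen shift. The reactant is a cyclohexadiene that carries a pyridine ring. Its six-membered carbon ring holds two double bonds joined by one single bond, and two saturated ring carbons stand next to each other. Neither molecule carries a formal charge. C5 is one of the saturated carbons; it bears H5, the pyridine ring, C3 and an unlabelled methylene carbon, four different groups, and it is a stereocentre. From C5 the named atoms run along the ring as C3, C7, C1 and C6, and the unlabelled methylene carbon links C6 back to C5. The double bonds of the reactant lie between C6 and C1 and between C7 and C3, and a single bond joins C1 and C7. H5 travels from one end of this five-carbon chain to the other: H5-C5 breaks at C5, and H5-C6 forms at C6. C5-C3 rises to a double bond and C7-C1 rises to a double bond, while C3-C7 drops to a single bond and C1-C6 drops to a single bond. One bond to hydrogen forms and one breaks; the four carbon-carbon bonds of the chain change only their order, and no carbon-carbon bond forms or breaks. The product is again a cyclohexadiene with a pyridine ring, an isomer of the reactant. In it, C5 bears no hydrogen: it is a carbon of the double bond to C3, joined directly to the pyridine ring, and the stereocentre of the reactant is gone. C6 has become a methylene carbon with two hydrogens, the former H5 among them, next to the unlabelled methylene carbon. C3, C7 and C1 each bear one hydrogen on both sides of the arrow. The pyridine ring stands on C5, the carbon from which H5 departs, while C6, C1, C7 and C3 carry hydrogen alone. The pyridine ring is attached through a carbon separated from its nitrogen by one further carbon: the nitrogen stands three bonds from C5. Reading along the product from the pyridine ring, C5-C3 is a double bond, C3-C7 a single bond, C7-C1 a double bond and C1-C6 a single bond. Energies are electronic, at B3LYP-D3(BJ)/def2-SVP in the gas phase, counted from the minimum at the reactant end of the path; how far a bond has come means the share made of its change in Wiberg bond order between the path's two ends. This step's barrier is 38.5 kcal/mol and its reaction energy -5.6 kcal/mol. The saddle point in numbers: H5-C6 1.54 Å (bond order 0.41) and H5-C5 1.51 Å (bond order 0.44). The 508 steps of its class, computed alike, have a median of 49% for how far the two forming and breaking bonds have come at the saddle point, and eight of ten lie between 47% and 51%; here it is 48% on the mean: this step lies at the lower edge of that span, within a point of its end. Cut in two at their median reaction energy, -3.4 kcal/mol, these steps stand so: the half with the lower reaction energies has its saddle points at a median of 49%, the other half at 50%: within a point of each other: in this class the two halves do not part; this step is of the half with the lower reaction energies. Its class beside two others computed alike, in the order of their median reaction energies; each gives that median and the median of how far the bonds have come at the saddle points: 166 steps of the kind an intramolecular Diels-Alder reaction: -36.3 kcal/mol, 35%; 342 steps of the kind a [2+2] cycloaddition of a ketene with a carbonyl compound to a beta-lactone: -30.7 kcal/mol, 34%; this step's own class, 508 steps: -3.4 kcal/mol, 49%. Eight of ten or more of the steps of this step's class keep within 2 points of its median; allow for as much on a next step of the class.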